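`[H]/[O+:1]=[C-:7]/[C:2]1(C)N(O)C=[N:6]1`

Two bonds carry this rearrangement: C7-N6 forms and C2-N6 breaks. In the reactant `[H]/[O+:1]=[C-:7]/[C:2]1(C)N(O)C=[N:6]1`, C2 is a ring carbon that holds a methyl group, the exocyclic carbon C7 and both ring nitrogens, one of which is N6. The ring as drawn has four members. C7 bears a formal negative charge and is drawn with a double bond to O1, which carries a hydrogen and a formal positive charge. N6 therefore moves from C2 to the neighbouring C7, and C7 is taken into the ring. The product `C[c:2]1n(O)c[n:6][c:7]1[OH:1]` is a five-membered ring in which O1 has become a hydroxyl oxygen on C7. In the drawn structures, C7-O1 drops to a single bond. At the saddle point the reacting atoms C2, N6 and C7 form a ring of three atoms.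

The saddle point and the minima on both sides were optimised at B3LYP-D3(BJ)/def2-SVP, and every other level enters as a single point on those structures. For a case of this kind the matter of interest is what happens to the barrier as the level changes. Which way does each of the other levels move it, and by how much? What does the dispersion term contribute?

A convention comes ahead of the numbers: what follows is electronic energy at B3LYP-D3(BJ)/def2-SVP in the gas phase wherever nothing else is named, with each barrier counted from the minimum at the reactant end of the path.

The shifts are taken up in turn, beginning with the dispersion term. At B3LYP-D3(BJ)/def2-SVP, in electronic energy, the D3(BJ) dispersion term moves the barrier, counted from the minimum at the reactant end of the path, by 0.0 kcal/mol, which counts as about the same. The two levels with the triple-zeta basis set come next. Set against B3LYP-D3(BJ)/def2-SVP, M06-2X/def2-TZVP//B3LYP-D3(BJ)/def2-SVP raises the barrier, counted from the minimum at the reactant end of the path, by 2.7 kcal/mol, both in electronic energy in the gas phase. For the remaining level the comparison runs as follows: set against B3LYP-D3(BJ)/def2-SVP, ωB97M-V/def2-TZVP//B3LYP-D3(BJ)/def2-SVP raises the barrier, counted from the minimum at the reactant end of the path, by 3.0 kcal/mol, both in electronic energy in the gas phase.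

The barriers themselves can then be set side by side in that order: with the saddle point and the minima on both sides kept as optimised at B3LYP-D3(BJ)/def2-SVP, the barrier in electronic energy above the minimum at the reactant end of the path in the gas phase comes to 22.1 kcal/mol at B3LYP-D3(BJ)/def2-SVP, 22.1 kcal/mol at B3LYP/def2-SVP, 24.8 kcal/mol at M06-2X/def2-TZVP and 25.1 kcal/mol at ωB97M-V/def2-TZVP.

How much energy separates the two minima is a separate question, and it is treated level by level as well. For the geometry's own level the calculation finds a reaction energy of -95.1 kcal/mol in electronic energy between the minima at the two ends of the path at B3LYP-D3(BJ)/def2-SVP in the gas phase. With the dispersion term left out, the result is a reaction energy of -95.3 kcal/mol in electronic energy between the minima at the two ends of the path at B3LYP/def2-SVP//B3LYP-D3(BJ)/def2-SVP in the gas phase. The third level yields a reaction energy of -91.2 kcal/mol in electronic energy between the minima at the two ends of the path at M06-2X/def2-TZVP//B3LYP-D3(BJ)/def2-SVP in the gas phase. The series closes with a reaction energy of -86.7 kcal/mol in electronic energy between the minima at the two ends of the path at ωB97M-V/def2-TZVP//B3LYP-D3(BJ)/def2-SVP in the gas phase.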